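In `[CH2:4]=[S+:9][O-:3].N#C[C:2]#[C:7]C#N>>N#C[C:2]1=[C:7](C#N)[O:3][S:9][CH2:4]1`, two bonds have to be made, C4-C2 and O3-C7, and no pair of bonded atoms comes apart. As drawn, from left to right, this step is a 1,3-dipolar cycloaddition of a sulfine (a thiocarbonyl oxide) to an alkyne. On the left stands the sulfine `[CH2:4]=[S+:9][O-:3]`. Its methylene carbon C4 carries two hydrogens and is double-bonded to S9; S9 bears the formal positive charge, and O3, a terminal oxygen, bears the formal negative one. Its partner `N#C[C:2]#[C:7]C#N` is an alkyne with C2 and C7 joined by a triple bond and one cyano group on each of these two carbons. On the right stands `N#C[C:2]1=[C:7](C#N)[O:3][S:9][CH2:4]1`, a neutral five-membered ring with sulfur and oxygen as neighbours. In it, C4 is bonded to C2 and S9, and O3 is bonded to C7 and S9. C4-S9 drops to a single bond. C2-C7 is a double bond in the product, with the ring closed across both of its carbons. One set of geometries, optimised at B3LYP-D3(BJ)/def2-SVP, serves both levels; reaction energies are differences between the separate, relaxed molecules of the two sides; the energies are electronic, in the gas phase. From B3LYP/def2-SVP to B3LYP-D3(BJ)/def2-SVP this step's reaction energy goes from -55.7 kcal/mol to -61.6 kcal/mol: a shift of -5.9 kcal/mol. For this class (679 counted steps), shifts run from -10.6 kcal/mol to -6.5 kcal/mol in eight cases of ten, with a median of -8.7 kcal/mol; this step, one of those counted, lies over that span. Given a further step of the class, the reaction energy at B3LYP-D3(BJ)/def2-SVP is estimated as the one at B3LYP/def2-SVP less 8.7 kcal/mol, with a margin of 2.2 kcal/mol, as far as that span reaches from the median; that margin is on the change of level alone. Applied to this step, the rule turns -55.7 kcal/mol into -64.4 kcal/mol (less 8.7 kcal/mol), where B3LYP-D3(BJ)/def2-SVP gives -61.6 kcal/mol, a gap of 2.8 kcal/mol, outside the margin. The def2-SVP basis is too small for the bonds of oxidised sulfur. On the same geometries the more reliable ωB97M-V/def2-TZVP gives this step a reaction energy of -53.7 kcal/mol.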